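Take the drawing first: `[CH:8]#[N+:2][O-:6].CCC[C:5]#[N:7]>>CCC[c:5]1[o:6][n:2][cH:8][n:7]1`. On the left partner, C8 carries a single hydrogen and a triple bond to N2; N2 has the formal positive charge and holds O6, which has the formal negative charge. On the right partner, C5 of the cyano group carries a propyl chain, and N7 at the far end of the triple bond carries nothing else. Nothing but a hydrogen and that chain sits near the reacting atoms.

As drawn, from left to right, this step is a 1,3-dipolar cycloaddition of a nitrile oxide to a cyano group. Two bonds form, C8-N7 and O6-C5, so a five-membered ring closes through C5, O6, N2, C8 and N7, with the propyl chain still on C5.

How high is the climb to the saddle point? And when somebody quotes that height, where does the count start, and which method stands behind it?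

We need one convention to begin with: what follows is electronic energy at ωB97M-V/def2-TZVP on geometries from B3LYP-D3(BJ)/def2-SVP in the gas phase, with each barrier counted from the separated molecules, wherever nothing else is named. On that footing the step has a 16.1 kcal/mol barrier in electronic energy above the separated molecules at ωB97M-V/def2-TZVP//B3LYP-D3(BJ)/def2-SVP in the gas phase.

The two partners also form a complex at the reactant end of the path, and that minimum is a starting point of its own. Counted from there, the same saddle point has a 20.5 kcal/mol barrier in electronic energy above the complex of the two partners at ωB97M-V/def2-TZVP//B3LYP-D3(BJ)/def2-SVP in the gas phase. How far apart do the two zeros lie at the level that built the geometries? Counted from the complex of the two partners the barrier in electronic energy at B3LYP-D3(BJ)/def2-SVP in the gas phase is 5.4 kcal/mol higher than counted from the separated molecules. Keep basis-set superposition in mind: with a double-zeta basis, partners that sit close use each other's basis functions, so the complex and the saddle point both come out a few kcal/mol too low relative to the separated molecules.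

Now go back to the separated molecules, keep the geometries as they are, and change only the method used for the energy. On the geometries optimised at B3LYP-D3(BJ)/def2-SVP, the saddle point's and those of the minima on both sides, the barrier in electronic energy above the separated molecules in the gas phase comes to 13.0 kcal/mol at B3LYP-D3(BJ)/def2-SVP, 18.7 kcal/mol at M06-2X/def2-TZVP, 17.0 kcal/mol at ωB97X-D/6-311+G(d,p), 18.3 kcal/mol at ωB97X-D/def2-TZVP and 16.1 kcal/mol at ωB97M-V/def2-TZVP.

The yardstick for each shift is the level that built the geometries. With B3LYP-D3(BJ)/def2-SVP as the reference, M06-2X/def2-TZVP//B3LYP-D3(BJ)/def2-SVP gives a barrier, counted from the separated molecules, that is 5.7 kcal/mol higher, in electronic energy in the gas phase. In the same way, with B3LYP-D3(BJ)/def2-SVP as the reference, ωB97X-D/def2-TZVP//B3LYP-D3(BJ)/def2-SVP gives a barrier, counted from the separated molecules, that is 5.3 kcal/mol higher, in electronic energy in the gas phase. Last of this set, with B3LYP-D3(BJ)/def2-SVP as the reference, ωB97X-D/6-311+G(d,p)//B3LYP-D3(BJ)/def2-SVP gives a barrier, counted from the separated molecules, that is 4.0 kcal/mol higher, in electronic energy in the gas phase.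

What happens to the count once the gas phase is replaced by a continuum? There are two solvents here, each with two models. Going from the gas phase to a conductor-like polarizable continuum model of acetonitrile at B3LYP-D3(BJ)/def2-SVP, in electronic energy, raises the barrier, counted from the separated molecules, by 3.9 kcal/mol. Beside that, going from the gas phase to the SMD (solvation model based on density) continuum model of acetonitrile at B3LYP-D3(BJ)/def2-SVP, in electronic energy, raises the barrier, counted from the separated molecules, by 2.8 kcal/mol.

Then comes the other solvent, again with its two models. Going from the gas phase to a conductor-like polarizable continuum model of toluene at B3LYP-D3(BJ)/def2-SVP, in electronic energy, raises the barrier, counted from the separated molecules, by 2.0 kcal/mol. Beside that, going from the gas phase to the SMD (solvation model based on density) continuum model of toluene at B3LYP-D3(BJ)/def2-SVP, in electronic energy, raises the barrier, counted from the separated molecules, by 1.1 kcal/mol.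

Where does the step lead? The step has a reaction energy of -49.0 kcal/mol in electronic energy between the minima at the two ends of the path at B3LYP-D3(BJ)/def2-SVP in the gas phase. The ring closure has a reaction energy of -53.7 kcal/mol in electronic energy between the minima at the two ends of the path at ωB97M-V/def2-TZVP//B3LYP-D3(BJ)/def2-SVP in the gas phase.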